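We start with what is drawn on the board: `CO/[CH:4]=[CH:2]\[CH:5]=[CH2:1].O=[N+]([O-])[C:6]#[C:3]C(F)(F)F>>CO[C@H:4]1[CH:2]=[CH:5][CH2:1][C:3](C(F)(F)F)=[C:6]1[N+](=O)[O-]`. The methoxy group sits on C4, at one end of the four-carbon chain. C1 at the other end is a bare methylene end. Across from them, the nitro group sits on C6 and the trifluoromethyl group on C3. Two bonds form, C1-C3 and C4-C6, and C2-C5 rises to a double bond, while C1-C5 and C2-C4 drop to single bonds and C3-C6 drops from a triple to a double bond. In the product we count a six-membered ring.

The step drawn here, read from left to right, is a Diels-Alder reaction with an alkyne as the dienophile.

What height should we put on the board before any number? The forecaster reasoned that the nitro and trifluoromethyl groups made the triple bond electron-poor and that the methoxy group raised the electron density of the diene. The forecaster expected a cost in reaching the cisoid diene and a cost in bending the alkyne carbons. It reasoned that the nitro group should outweigh both costs. The forecaster reasoned that two pi bonds would give way to two sigma bonds and that the nitro group would keep its stabilisation. It expected the step to run downhill.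

Now we fix our convention: unless something else is named, barriers are counted from the separated molecules and given in electronic energy, in the gas phase, at ωB97M-V/def2-TZVP//B3LYP-D3(BJ)/def2-SVP. For the saddle point the calculation gives a barrier that comes to 7.1 kcal/mol in electronic energy above the separated molecules at ωB97M-V/def2-TZVP//B3LYP-D3(BJ)/def2-SVP in the gas phase. On the height of this climb, the blind forecast of 12.0 kcal/mol for the barrier in electronic energy above the separated molecules at ωB97M-V/def2-TZVP//B3LYP-D3(BJ)/def2-SVP in the gas phase came out 4.9 kcal/mol too high.

Let us walk through the kinds of energy, one at a time. With zero-point energy included we write down a barrier that comes to 8.6 kcal/mol in electronic energy with zero-point energy above the separated molecules at ωB97M-V/def2-TZVP//B3LYP-D3(BJ)/def2-SVP in the gas phase. Enthalpy brings us to a barrier that comes to 7.9 kcal/mol in enthalpy above the separated molecules at ωB97M-V/def2-TZVP//B3LYP-D3(BJ)/def2-SVP in the gas phase. The harmonic free energy gives us a barrier that comes to 23.1 kcal/mol in free energy (harmonic, 1 atm) above the separated molecules at ωB97M-V/def2-TZVP//B3LYP-D3(BJ)/def2-SVP in the gas phase.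

Next come the soft vibrations. Grimme's treatment gives each vibration an entropy between that of a harmonic oscillator and that of a free rotor, the softer the vibration the closer to the rotor, while zero-point energy and enthalpy stay harmonic. With it we have a barrier that comes to 23.2 kcal/mol in free energy (low modes after Grimme, 1 atm) above the separated molecules at ωB97M-V/def2-TZVP//B3LYP-D3(BJ)/def2-SVP in the gas phase.

We change the standard state next. The harmonic treatment now gives a barrier that comes to 21.3 kcal/mol in free energy (harmonic, 1 M) above the separated molecules at ωB97M-V/def2-TZVP//B3LYP-D3(BJ)/def2-SVP in the gas phase. Grimme's treatment leaves us with a barrier that comes to 21.4 kcal/mol in free energy (low modes after Grimme, 1 M) above the separated molecules at ωB97M-V/def2-TZVP//B3LYP-D3(BJ)/def2-SVP in the gas phase.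

Where does the count begin? A second starting point yields a barrier that comes to 13.0 kcal/mol in electronic energy above the complex of the two partners at ωB97M-V/def2-TZVP//B3LYP-D3(BJ)/def2-SVP in the gas phase. In free energy the same zero gives a barrier that comes to 14.4 kcal/mol in free energy (low modes after Grimme, 1 M) above the complex of the two partners at ωB97M-V/def2-TZVP//B3LYP-D3(BJ)/def2-SVP in the gas phase.

Let us also look at the geometry level by itself.

Counted from the complex of the two partners the barrier in electronic energy at B3LYP-D3(BJ)/def2-SVP in the gas phase is 9.4 kcal/mol higher than counted from the separated molecules. One caution: in a basis of this size each partner borrows the other's basis functions once the two are close, which lowers the complex and the transition state by a few kcal/mol against the separated molecules (basis-set superposition).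

Where does the step lead? The geometry level gives a reaction energy of -68.6 kcal/mol in electronic energy between the minima at the two ends of the path at B3LYP-D3(BJ)/def2-SVP in the gas phase. The path ends with a reaction energy of -72.5 kcal/mol in electronic energy between the minima at the two ends of the path at ωB97M-V/def2-TZVP//B3LYP-D3(BJ)/def2-SVP in the gas phase. The two sides stand at a reaction energy of -82.0 kcal/mol in electronic energy between the separate, relaxed molecules of the two sides at ωB97M-V/def2-TZVP//B3LYP-D3(BJ)/def2-SVP in the gas phase. The blind forecast of -52.0 kcal/mol for the reaction energy in electronic energy between the separate, relaxed molecules of the two sides at ωB97M-V/def2-TZVP//B3LYP-D3(BJ)/def2-SVP in the gas phase came out 30.0 kcal/mol too high.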